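Start with `CC(=O)Oc1cc[c:8]([O:9]/[C:3](C(F)(F)F)=[N:7]/C)cc1` and look at what sits on the reacting atoms. C8 is a carbon of a six-membered benzene ring, and that ring bears an acetate ester group at the para position to C8. O9 links C8 to C3. C3 carries a trifluoromethyl group and a double bond to N7, and N7 carries a methyl group. What happens to these atoms? Here is the step: `CC(=O)Oc1cc[c:8]([O:9]/[C:3](C(F)(F)F)=[N:7]/C)cc1>>CC(=O)Oc1cc[c:8]([N:7](C)[C:3](C(F)(F)F)=[O:9])cc1`. Now read the two sides against each other, as you would on the board. C8-N7 forms, and C8-O9 breaks. O9-C3 rises to a double bond, and C3-N7 drops to a single bond. The ring has moved from O9 to N7, while the trifluoromethyl group stays on C3 and the methyl group stays on N7. The step drawn here, read from left to right, is a Chapman rearrangement.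

The saddle point of this step and the minima on both sides were optimised at B3LYP-D3(BJ)/def2-SVP. Every other level you meet here is a single point on those geometries. How high is the barrier? How far does the number differ from level to level? And what about the reaction energy? One convention before we begin: unless something else is named, an energy here is an electronic energy at B3LYP-D3(BJ)/def2-SVP in the gas phase, and a barrier is counted from the reactant at its lowest located minimum.

The calculation finds a barrier in electronic energy above the reactant at its lowest located minimum at B3LYP-D3(BJ)/def2-SVP in the gas phase that comes to 44.2 kcal/mol. For the overall change you have a -22.0 kcal/mol reaction energy in electronic energy between the separate, relaxed molecules of the two sides at B3LYP-D3(BJ)/def2-SVP in the gas phase.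

Now change the basis set alone. What do you get? You get a barrier in electronic energy above the reactant at its lowest located minimum at B3LYP-D3(BJ)/6-31G(d)//B3LYP-D3(BJ)/def2-SVP in the gas phase that comes to 43.4 kcal/mol. The overall change comes out as a -20.9 kcal/mol reaction energy in electronic energy between the separate, relaxed molecules of the two sides at B3LYP-D3(BJ)/6-31G(d)//B3LYP-D3(BJ)/def2-SVP in the gas phase. Going from B3LYP-D3(BJ)/def2-SVP to B3LYP-D3(BJ)/6-31G(d)//B3LYP-D3(BJ)/def2-SVP, in electronic energy in the gas phase, moves the barrier, counted from the reactant at its lowest located minimum, by 0.8 kcal/mol, which counts as about the same.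

Next, take away the dispersion term and leave this basis set in place. Here you read a barrier in electronic energy above the reactant at its lowest located minimum at B3LYP/6-31G(d)//B3LYP-D3(BJ)/def2-SVP in the gas phase that comes to 44.0 kcal/mol. Beside it stands a -18.5 kcal/mol reaction energy in electronic energy between the separate, relaxed molecules of the two sides at B3LYP/6-31G(d)//B3LYP-D3(BJ)/def2-SVP in the gas phase. Going from B3LYP-D3(BJ)/def2-SVP to B3LYP/6-31G(d)//B3LYP-D3(BJ)/def2-SVP, in electronic energy in the gas phase, moves the barrier, counted from the reactant at its lowest located minimum, by 0.2 kcal/mol, which counts as about the same.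

Now turn to two levels that change both functional and basis set. What does M06-2X/6-311+G(d,p) give? Its answer is a barrier in electronic energy above the reactant at its lowest located minimum at M06-2X/6-311+G(d,p)//B3LYP-D3(BJ)/def2-SVP in the gas phase that comes to 47.8 kcal/mol. For the overall change, you write down a -21.7 kcal/mol reaction energy in electronic energy between the separate, relaxed molecules of the two sides at M06-2X/6-311+G(d,p)//B3LYP-D3(BJ)/def2-SVP in the gas phase. Going from B3LYP-D3(BJ)/def2-SVP to M06-2X/6-311+G(d,p)//B3LYP-D3(BJ)/def2-SVP, in electronic energy in the gas phase, raises the barrier, counted from the reactant at its lowest located minimum, by 3.6 kcal/mol.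

And the last one, ωB97X-D/def2-TZVP? There you find a barrier in electronic energy above the reactant at its lowest located minimum at ωB97X-D/def2-TZVP//B3LYP-D3(BJ)/def2-SVP in the gas phase that comes to 44.4 kcal/mol. With it goes a -22.7 kcal/mol reaction energy in electronic energy between the separate, relaxed molecules of the two sides at ωB97X-D/def2-TZVP//B3LYP-D3(BJ)/def2-SVP in the gas phase. Going from B3LYP-D3(BJ)/def2-SVP to ωB97X-D/def2-TZVP//B3LYP-D3(BJ)/def2-SVP, in electronic energy in the gas phase, moves the barrier, counted from the reactant at its lowest located minimum, by 0.2 kcal/mol, which counts as about the same.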